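Let us start with what stands on the board. One partner is plain ethene, `[CH2:2]=[CH2:1]`, with only hydrogens on C1 and C2. The other is `C[O:4][N:9](C=O)[NH2:6]`: N9 carries three things, the methoxy oxygen O4, a formyl group and the neighbouring nitrogen N6, and N6 carries two hydrogens, one of which is H6. On the product side we draw `[H]/[N:6]=[N:9]/C=O` and `C[O:4][CH2:1][CH3:2]`. Reading across the arrow, C2-H6 forms and C1-O4 forms, while H6-N6 breaks and O4-N9 breaks. N9-N6 rises to a double bond, and C1-C2 drops to a single bond. If we trace the reacting atoms round, C1, C2, H6, N6, N9 and O4, we get a ring of six atoms at the transition state.

Before we look at any number, we have a forecast made from the drawings alone. The forecaster reasoned that carrying an oxygen from nitrogen to carbon should cost more than carrying a hydrogen. It reasoned also that ethene has no substituent to polarise it, so the barrier should lie above that of a simple hydrogen transfer from a diazene. The forecaster argued that the formyl group should loosen O4-N9. On the sequence, the forecaster thought that a hydrogen would move more readily than an oxygen, so C2-H6 should change earlier than O4-N9. The forecaster pictured H6 arriving on C2 and the nitrogen pair then expelling the methoxy oxygen onto C1, so that the path would run in two stages through one saddle. The forecaster judged that a large driving force set against a heavy-atom migration should put the transition state midway.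

Now we walk the path. Two conventions for our board: by bond order is meant the Wiberg bond order in the IAO basis, and energies are given in electronic energy at B3LYP-D3(BJ)/def2-SVP in the gas phase, unless something else is named, and a barrier is counted from the complex of the two partners. We stand at the reactant end and look at the two contacts from ethene to the other partner, and at the two bonds that will have to go: at 1% of the stretch of the path in which the bonds change the electronic energy at B3LYP-D3(BJ)/def2-SVP in the gas phase is 20.0 kcal/mol above the complex of the two partners, with C2-H6 at 2.02 Å (bond order 0.04), C1-O4 at 2.27 Å (0.06), H6-N6 at 1.02 Å (0.87), O4-N9 at 1.54 Å (0.84).

Where is the top, and how high is it? The transition state comes at 46% of the stretch of the path in which the bonds change. For the top of the path the calculation gives a 55.7 kcal/mol barrier in electronic energy above the complex of the two partners at B3LYP-D3(BJ)/def2-SVP in the gas phase. Beside it we write a 66.6 kcal/mol barrier in electronic energy above the complex of the two partners at ωB97M-V/def2-TZVP//B3LYP-D3(BJ)/def2-SVP in the gas phase. On the height, the blind forecast of 33.0 kcal/mol for the barrier in electronic energy above the complex of the two partners at B3LYP-D3(BJ)/def2-SVP in the gas phase was 22.7 kcal/mol too low. As to the place of the saddle, the blind forecast that the transition state would be central holds: judged by how far the bond changes have come, the transition state is central.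

Next we go past the top and look at the same four distances again, asking where H6 and O4 now sit: at 76% of the stretch of the path in which the bonds change the electronic energy at B3LYP-D3(BJ)/def2-SVP in the gas phase is 19.3 kcal/mol above the complex of the two partners, with C2-H6 at 1.09 Å (bond order 0.86), C1-O4 at 1.61 Å (0.87), H6-N6 at 1.77 Å (0.08), O4-N9 at 2.04 Å (0.14).

What remains is how the four changes are spread over the path. The blind forecast that the path would run in two stages does not hold: the path runs in one stage. The sequence of the hydrogen and the oxygen events: the forecast that C2-H6 would change before O4-N9 along the path stays open: the calculation does not settle it.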